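`O=[CH:3][NH:7][C:9](=[O:1])[CH3:6]`

I start with the ring. Six atoms take part: C3, N7, C9, O1, C6 and H6. I trace them in `O=[CH:3][NH:7][C:9](=[O:1])[CH3:6]`. C3 is the formyl carbon, bonded to N7. N7 is bonded to C9, the acetyl carbonyl carbon. C9 carries O1 by a double bond and C6, the methyl carbon. H6 is one of the hydrogens on C6. The loop is closed by the contact from H6 over to C3.

Now the products. One is `[H]/[N:7]=[C:9]1\[O:1][CH2:6]1`, a ring of three atoms made of C9, O1 and C6, with N7 outside it. The other is `O=[CH2:3]`, which takes C3 and H6 away with it.

I list the bonds. N7-C3 breaks. C6-H6 breaks. C3-H6 forms. C6-O1 forms, and this closes the small ring. In the drawing C9-O1 drops to a single bond. C9-N7 rises to a double bond. That is six changes in a single step.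

My questions. Do these bonds change all at once, or one after another? Where on the path does the transition state lie? How high is it?

I need conventions before I read anything. For what follows, by bond order is meant the Wiberg bond order in the IAO basis. Also, energies are given in electronic energy at B3LYP-D3(BJ)/def2-SVP in the gas phase, unless something else is named, and a barrier is counted from the minimum at the reactant end of the path.

I walk from the reactant end. I stop in the middle of the stretch and look at four things: the link from N7 to the formyl carbon, the hydrogen on the methyl carbon, the gap from that hydrogen to C3, and the gap from O1 to C6. The calculation gives that at 50% of the stretch of the path in which the bonds change the electronic energy at B3LYP-D3(BJ)/def2-SVP in the gas phase is 80.1 kcal/mol above the minimum at the reactant end of the path, with C3-H6 at 1.74 Å (bond order 0.09), C6-O1 at 2.31 Å (0.07), C6-H6 at 1.10 Å (0.86), N7-C3 at 2.13 Å (0.56).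

I note these values and go on. The next thing to watch is H6 itself, and which of its two carbons holds it. I also keep an eye on O1 and C6, the pair that has to close the three-membered ring. The place to check is the top of the path. The calculation finds that the transition state comes at 77% of the stretch of the path in which the bonds change. There, at 77% of the stretch of the path in which the bonds change the electronic energy at B3LYP-D3(BJ)/def2-SVP in the gas phase is 105.6 kcal/mol above the minimum at the reactant end of the path, with C3-H6 at 1.22 Å (bond order 0.65), C6-O1 at 2.07 Å (0.40), C6-H6 at 1.53 Å (0.28), N7-C3 at 2.42 Å (0.16).

How does the ring closure stand against the hydrogen shift at this point? The calculation says that at the transition state, C6-O1 is less advanced than C3-H6. And the two bonds of H6? Here at the transition state, C3-H6 and C6-H6 are about equally far along.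

Now the sequence question. I take the nitrogen-carbon bond against the hydrogen's old bond. By the calculation, along the path N7-C3 changes before C6-H6. Against the ring closure, along the path N7-C3 changes before C6-O1.

Is there any pause on the way? The calculation finds that along the path the bonds change in one stage.

The height remains. For the climb the calculation gives a barrier of 105.6 kcal/mol in electronic energy above the minimum at the reactant end of the path at B3LYP-D3(BJ)/def2-SVP in the gas phase. On the same geometries, the second level gives a barrier of 111.2 kcal/mol in electronic energy above the minimum at the reactant end of the path at ωB97M-V/def2-TZVP//B3LYP-D3(BJ)/def2-SVP in the gas phase.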